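`C1C[C:8](=[O+:6][BH3-:9])C1`

Let us start with what has to happen on the board: H9-C8 has to form and B9-H9 has to break, and the whole step as drawn is `C1C[C:8](=[O+:6][BH3-:9])C1>>C1C[CH:8]([O:6][BH2:9])C1`. As drawn, from left to right, this step is a hydride shift from boron to carbon in the Lewis adduct of a borane and a carbonyl compound.

We read the left side slowly. The carbon ring as drawn has four atoms. One of these atoms, C8, is double-bonded to O6 and carries no hydrogen. O6 is also joined to B9, and the drawing gives O6 a formal plus charge and B9 a formal minus charge. B9 carries three hydrogens, and H9 is one of them.

Now the right side. C8 carries the former H9 and stays in the ring, O6 is joined by single bonds to C8 and to B9, and B9 keeps two hydrogens. The two hydrogens that stay on B9 are in neither of the two bonds we named. O6 and B9 carry no formal charge on this side. C8-O6 drops to a single bond in the same step. So H9 is the one atom that changes its partner, from B9 to C8, and the ring is drawn alike on both sides.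

We want to walk along the path from left to right, and for that we need our terms on the board. For the walk, the level is B3LYP-D3(BJ)/def2-SVP in the gas phase and the energies are given in electronic energy, unless something else is named; a barrier is counted from the minimum at the reactant end of the path. As for the bonds, by bond order is meant the Wiberg bond order in the IAO basis, by charge the IAO charge. The path has a single stage. The atoms to watch are H9, B9 and C8, and we keep our eyes on them from the left end of the path.

Where does the transition state lie? The transition state lies at 3% of the stretch of the path in which the bonds change. How far have the bond changes come there? Judged by how far the bond changes have come at the transition state, 7% on average (under 40% early, over 60% late), the transition state is early; the per cent of the stretch says where it lies on the way, which is another measure.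

Let us look at H9 and its two partners: at 3% of the stretch of the path in which the bonds change the electronic energy at B3LYP-D3(BJ)/def2-SVP in the gas phase is 16.0 kcal/mol above the minimum at the reactant end of the path, with H9-C8 at 2.06 Å (bond order 0.06), B9-H9 at 1.24 Å (0.88).

How high is the climb to the transition state? The calculation finds a 16.0 kcal/mol barrier in electronic energy above the minimum at the reactant end of the path at B3LYP-D3(BJ)/def2-SVP in the gas phase. Beside it we write a 13.7 kcal/mol barrier in electronic energy above the minimum at the reactant end of the path at ωB97M-V/def2-TZVP//B3LYP-D3(BJ)/def2-SVP in the gas phase.

Next we walk on along the path and look at H9 once more, with C8 and B9 as its partners: at 95% of the stretch of the path in which the bonds change the electronic energy at B3LYP-D3(BJ)/def2-SVP in the gas phase is 10.1 kcal/mol below the minimum at the reactant end of the path, with H9-C8 at 1.12 Å (bond order 0.86), B9-H9 at 1.98 Å (0.05).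

The point at 95% of that stretch is not the path's end: its energy stands 23.3 kcal/mol above the minimum at the product end of the path. The step shows a reaction energy of -33.4 kcal/mol in electronic energy between the minima at the two ends of the path at B3LYP-D3(BJ)/def2-SVP in the gas phase.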